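At the reactant end of the path, the reaction as drawn is `C[C:6](C)=[S+:7][O-:1].CC(C)[C:8]#[C:3]C>>CC(C)[C:8]1=[C:3](C)[C:6](C)(C)[S:7][O:1]1`. As drawn, from left to right, this step is a 1,3-dipolar cycloaddition of a sulfine (a thiocarbonyl oxide) to an alkyne. In the sulfine, C6 bears two methyl groups and stands in a double bond to S7; S7 carries a formal positive charge and is bonded to O1, which carries a formal negative charge. The chain of three atoms C6, S7 and O1 thus has C6 and O1 as its ends. In the alkyne, C3 and C8 are joined by a triple bond, with a methyl group on C3 and an isopropyl group on C8; neither of these two carbons bears a hydrogen.

The labels of the drawing assign the new connections: C6 bonds to C3, and O1 bonds to C8. In the drawn product C3-C8 is a double bond, C6-S7 drops to a single bond, and S7 and O1 carry no formal charge. The atoms C3, C6, S7, O1 and C8 make up a five-membered ring, which takes three of its atoms from the sulfine and two from the alkyne. The isopropyl group stands on C8, the methyl group on C3, and the other two methyl groups on C6.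

What follows is electronic energy at B3LYP-D3(BJ)/def2-SVP in the gas phase wherever nothing else is named, with each barrier counted from the complex of the two partners. Throughout, charges are IAO charges and bond orders are Wiberg bond orders in the IAO basis.

How high is the climb between the two ends? The calculation gives a barrier in electronic energy above the complex of the two partners at B3LYP-D3(BJ)/def2-SVP in the gas phase that comes to 23.0 kcal/mol. Beside it stands a barrier in electronic energy above the complex of the two partners at ωB97M-V/def2-TZVP//B3LYP-D3(BJ)/def2-SVP in the gas phase that comes to 30.3 kcal/mol. Where does the transition state lie? The transition state comes at 37% of the stretch of the path in which the bonds change. How far have the two forming bonds come at that saddle point? The two forming bonds have made 30% of their change in bond order at the transition state, on average: by that measure (under 40% early, over 60% late) it is early; where it lies on the way, in per cent of the stretch, is another measure. Along the path the bonds change in one stage.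

The atoms to watch along the path are the pairs C6 and C3, O1 and C8: 50% into the stretch of the path in which the bonds change, the electronic energy at B3LYP-D3(BJ)/def2-SVP in the gas phase stands at 20.1 kcal/mol above the complex of the two partners; C6-C3 is 2.10 Å long (bond order 0.52), O1-C8 is 2.03 Å long (0.45). These same four atoms belong to the five-membered ring of the drawing, with S7 as its remaining member. Staying with C6-C3 and O1-C8, 98% into that stretch the energy stands at -29.9 kcal/mol; C6-C3 is 1.60 Å long (bond order 0.94), O1-C8 is 1.44 Å long (0.98).

At 98% of that stretch the path is not yet at its end: the energy there lies 16.4 kcal/mol above the minimum at the product end of the path. The step carries a -46.3 kcal/mol reaction energy in electronic energy between the minima at the two ends of the path at B3LYP-D3(BJ)/def2-SVP in the gas phase. A basis as small as def2-SVP describes oxidised sulfur poorly. This step's reaction energy is better taken from ωB97M-V/def2-TZVP, which on the same geometries gives -38.7 kcal/mol.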